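How far along its path does the saddle point of this step lie, and does the step go with the others of its class?

Begin with what the drawing gives you, the groups on and next to the atoms that react: `O=[C:7]1[CH2:6][C@:2](c2ccccc2)(c2ccoc2)[O:5]1>>O=[C:7]=[O:5].c1ccc([C:2](c2ccoc2)=[CH2:6])cc1`. On the left stands one molecule with a four-membered ring, made of three carbons and one oxygen. C2 carries no hydrogen: its four neighbours are O5, C6, a phenyl group and a furan ring, and the furan is joined through a carbon that is not bonded to the furan oxygen. Those four neighbours all differ, and C2 is a stereocentre as drawn. Next to C2 stands C6, a methylene carbon with two hydrogens and no other group. On its other side C6 is bonded to C7, the carbonyl carbon, which bears the carbonyl oxygen and is bonded to O5. O5 is bonded to C7 and to C2 and carries nothing else. On the right stand two molecules: carbon dioxide, `O=C=O`, and the alkene `C=C(c1ccccc1)c1ccoc1`.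

The step drawn here, read from left to right, is a loss of carbon dioxide from a beta-lactone ([2+2] cycloreversion to an alkene).

Now follow the labelled atoms across the arrow. Two bonds of the ring break: C6-C7 breaks, and C2-O5 breaks. No bond forms between atoms that were apart. The other two changes lie in bonds that the ring already has. C6-C2 rises to a double bond, and this is the double bond of the alkene. O5-C7 rises to a double bond, and C7 then has two double bonds to oxygen, one to O5 and one to the oxygen it carried as a carbonyl group. The four ring atoms thus divide into two pairs: C2 and C6 stay bonded and go into the alkene, while O5 and C7 stay bonded and go into carbon dioxide. All four changes lie within the ring, and no bond to the phenyl group or the furan ring is among them. C2 keeps both of these groups, and they stand on one end of the new double bond. C6 is the other end, a methylene end with its two hydrogens. In the alkene C2 has three neighbours, and it is a stereocentre no longer.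

A bond's progress is the share made of its change in Wiberg bond order from end to end of the path; the energies, electronic, in the gas phase, at B3LYP-D3(BJ)/def2-SVP, count from the minimum at the reactant end of the path. The step has a barrier of 25.1 kcal/mol and a reaction energy of -17.5 kcal/mol. The saddle point in numbers: C6-C7 1.67 Å (bond order 0.71) and C2-O5 2.30 Å (bond order 0.13). The 142 steps of its class, computed alike, have a median of 59% for how far the two breaking bonds have come at the saddle point, and eight of ten lie between 57% and 60%; here it is 55% on the mean: this step lies under the lower end of that span. Up to a reaction energy of -14.7 kcal/mol, their median, these steps make up the more downhill half, with saddle points at a median of 59%; the other half at 59%: within a point of each other: in this class the two halves do not part; this step is of the more downhill half. Taken class by class, 87 classes computed alike: the classes' saddle points lie at a median of 27% in the third with the most downhill median reaction energies (-107.9 kcal/mol to -31.5 kcal/mol), 39% in the middle third, 51% in the third at the uphill end (-9.5 kcal/mol to +39.7 kcal/mol); this step's class, at -14.7 kcal/mol, belongs to the middle third; for related steps textbooks know this direction, the more downhill the earlier the saddle point, as the Hammond postulate. In 0 of every 100 steps of this step's class the bond that stands in C6-C7's place is further along at the saddle point than the one in C2-O5's, in 98 the other way round; in 2 the two are level or no call can be made; in this step C2-O5 is the further along. On a next step of this step's class allow for 2 points to either side of the class's median: eight of ten or more of its steps lie within that. On the same geometries the more reliable ωB97M-V/def2-TZVP gives this step a barrier of 32.5 kcal/mol.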